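Notes to self on this one. The forecaster had the two structures, the list of bonds that change, the level and the medium. It had no number from the calculation, neither a length nor an energy.

The step as drawn: `N#C[C:5]1(C#N)[CH2:3][N:7]1c1ccc(C(=O)C(F)(F)F)cc1>>N#C[C-:5](C#N)[N+:7](c1ccc(C(=O)C(F)(F)F)cc1)=[CH2:3]`.

Read it left to right. The left structure holds a three-membered ring of two carbons and one nitrogen. C5 bears both cyano groups, C3 is the methylene end of the ring, and N7 bears a benzene ring with a trifluoroacetyl group para to the nitrogen. On the right the ring is open: C5-C3 breaks, N7-C3 gains double-bond character, N7 carries a formal plus charge and C5 a formal minus charge. The step drawn here, read from left to right, is a ring opening of an aziridine to an azomethine ylide.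

The forecaster reasoned that the electrons of the breaking bond would stay on C5. It thought that the two cyano groups would delocalize that negative charge and pull the barrier down. The forecaster argued that the aryl ring on N7 would draw density off nitrogen and work against the iminium character needed on N7 and C3, and it judged that this would push the barrier up somewhat. The two ends would thus pull in opposite directions. With no solvent around the open dipole, the ylide should lie above the ring in the gas phase. The forecaster pictured the cost as bond cleavage set against ring relief and the conjugation gained in the open dipole. The forecaster guessed a barrier height and a C5-C3 distance at the transition state, and it expected that transition state to be central.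

Now the calculation, one question at a time. The path runs in one stage. How far is the breaking bond stretched at the top of the path? The optimised structures have a C5-C3 distance of 1.52 Å at the reactant end of the path and a C5-C3 distance of 2.03 Å at the transition state. The forecast of 2.10 Å for C5-C3 is 0.07 Å longer than the calculated value and counts as a hit.

Next, charges and bond orders, and first what they are: the charges are IAO charges and the bond orders are of Wiberg's kind, in the IAO basis, at B3LYP-D3(BJ)/def2-SVP. Start with the carbon that bears the cyano groups, where the calculation places 0.05 e on C5 at the reactant end of the path and then -0.03 e on C5 at the transition state. The methylene end has -0.12 e on C3 at the reactant end of the path and then -0.10 e on C3 at the transition state. How far have the two changing bonds come? Here the structure has C5-C3 with a bond order of 0.51 and N7-C3 with a bond order of 1.23. C5-C3 has made 59% of its change in bond order. The blind forecast that the transition state would be central holds: the transition state is central.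

Energies come now, and the convention comes with them: barriers are counted from the minimum at the reactant end of the path; unless something else is named they are given in free energy (low modes after Grimme, 1 M), in the gas phase, at ωB97M-V/def2-TZVP//B3LYP-D3(BJ)/def2-SVP. Opening the ring comes with an 8.4 kcal/mol reaction energy in free energy (low modes after Grimme, 1 M) between the minima at the two ends of the path at ωB97M-V/def2-TZVP//B3LYP-D3(BJ)/def2-SVP in the gas phase.

What does a continuum around the molecule do to the barrier? Going from the gas phase to a conductor-like polarizable continuum model of acetonitrile at B3LYP-D3(BJ)/def2-SVP, in electronic energy, lowers the barrier, counted from the reactant at its lowest located minimum, by 2.1 kcal/mol. Going from the gas phase to the SMD (solvation model based on density) continuum model of acetonitrile at B3LYP-D3(BJ)/def2-SVP, in electronic energy, lowers the barrier, counted from the reactant at its lowest located minimum, by 1.9 kcal/mol. A second pair comes next. Going from the gas phase to a conductor-like polarizable continuum model of toluene at B3LYP-D3(BJ)/def2-SVP, in electronic energy, moves the barrier, counted from the reactant at its lowest located minimum, by 1.0 kcal/mol, which counts as about the same. Going from the gas phase to the SMD (solvation model based on density) continuum model of toluene at B3LYP-D3(BJ)/def2-SVP, in electronic energy, lowers the barrier, counted from the reactant at its lowest located minimum, by 1.2 kcal/mol.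

Last comes the climb itself, taken across the levels. With the saddle point and the minima on both sides kept as optimised at B3LYP-D3(BJ)/def2-SVP, the barrier in free energy (low modes after Grimme, 1 M) above the minimum at the reactant end of the path in the gas phase comes to 23.6 kcal/mol at B3LYP-D3(BJ)/def2-SVP, 31.9 kcal/mol at M06-2X/6-311+G(d,p), 32.0 kcal/mol at M06-2X/def2-TZVP, 30.4 kcal/mol at ωB97X-D/def2-TZVP and 31.9 kcal/mol at ωB97M-V/def2-TZVP. The blind forecast of 24.0 kcal/mol for the barrier in free energy (low modes after Grimme, 1 M) above the minimum at the reactant end of the path at ωB97M-V/def2-TZVP//B3LYP-D3(BJ)/def2-SVP in the gas phase lies 7.9 kcal/mol under the calculated value.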